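First thought of the forecaster on seeing `O[CH:7]=[CH2:9]` next to `C=[CH:2][O:6]C`: the forecaster pictured one event between two molecules, with the methoxy group handed from one alkene carbon to another. To keep my own reading of the drawing apart from that: in the product `C=[CH:2][C@@H:7](O)[CH2:9][O:6]C` there are two new bonds, C2-C7 forms and O6-C9 forms, while C2-O6 breaks. C7 carries the hydroxyl group, C9 is the methylene end of the enol, and O6 carries the methyl group. The four labelled atoms C2, C7, C9 and O6 make a ring of four at the saddle point.

The forecaster reasoned that a four-centre transfer through so small a ring would be costly. It reasoned that the orbitals could not line up well over four atoms, and that giving up the double bond of the enol would add to the price. The forecaster thought the hydroxyl group on C7 would help somewhat by feeding electron density to that carbon, which is probably mistaken, since an enol's hydroxyl group enriches the far carbon, here C9. It also thought, mistakenly, that positive character growing on C2 would be steadied by the double bond that stays next to it; C2 is itself part of that double bond, so the charge would be vinylic and get no allylic stabilisation. These supposed effects were expected to soften the penalty but not to remove it, so a high barrier was expected. On geometry, the forecaster argued that the tight ring would force all three bond changes to be advanced at once, so the transition state should sit in the middle of the transformation. The forming carbon-carbon contact was expected to be long there, and the breaking carbon-oxygen bond was expected to be clearly stretched.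

Now the geometry of the saddle point. The calculation gives lengths of 1.70 Å for C2-C7 and 1.91 Å for O6-C9 and 1.57 Å for C2-O6 at the transition state. For the ether oxygen, with one old and one new carbon partner: C2-O6 at the transition state, 1.57 Å, is shorter than O6-C9, 1.91 Å.

Before reading bond orders, a note for later: the charges are IAO charges and the bond orders are of Wiberg's kind, in the IAO basis, at B3LYP-D3(BJ)/def2-SVP on the data set's geometries. On the two new bonds: the bond order of C2-C7 at the transition state, 0.72, is larger than that of O6-C9, 0.44. The calculation also gives a bond order of 0.72 for C2-O6 at the transition state and a bond order of 1.16 for C7-C9. As shares of each bond's change: C2-C7 has made 72% of its change in bond order, O6-C9 has made 45% of its change in bond order, and C2-O6 has made 33% of its change in bond order. Over the set: on average the three forming and breaking bonds stand at 50% of their change in bond order.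

Energies next, and the convention has to be fixed: the level is B3LYP-D3/TZVP in the gas phase and the energies are given in electronic energy, unless something else is named; a barrier is counted from the separate reactants, each as the data set optimised it on its own. The energies are the RGD1 data set's own, at B3LYP-D3/TZVP; the set assigned the saddle point to this reaction with a trained classifier and reports no path followed from it at a DFT level; bond orders and charges are ours, at B3LYP-D3(BJ)/def2-SVP on the data set's geometries. For the forward direction the calculation gives a barrier in electronic energy at B3LYP-D3/TZVP in the gas phase (above the separate reactants, each as the data set optimised it on its own) that comes to 63.8 kcal/mol. Between the two sides it gives a reaction energy of -17.0 kcal/mol in electronic energy at B3LYP-D3/TZVP in the gas phase (between the molecules of the two sides, each as the data set optimised it on its own). For the way back it gives an 80.8 kcal/mol reverse barrier in electronic energy at B3LYP-D3/TZVP in the gas phase (above the product as the data set optimised it on its own).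

Verdicts, item by item. On the height: the blind forecast of 45.0 kcal/mol for the barrier in electronic energy at B3LYP-D3/TZVP in the gas phase (above the separate reactants, each as the data set optimised it on its own) was 18.8 kcal/mol too low. On the new carbon-carbon bond: the blind forecast of 2.15 Å for C2-C7 at the transition state was 0.45 Å too long. On the carbon-oxygen bond of the ether: the forecast of 1.95 Å for C2-O6 was 0.38 Å too long. On the position of the saddle point: the blind forecast that the transition state would be central holds: this is a central transition state.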